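At the reactant end of the path every bond stands as drawn: `C1CC1[NH2+:6][BH3-:7].C1C[C:1](=[O:5])C1>>C1CC1[NH:6][BH2:7].C1C[CH:1]([OH:5])C1`. As drawn, from left to right, this step is a transfer of two hydrogens from an amine borane to a carbonyl group.

Read the left-hand partner from the nitrogen. N6 carries a three-membered carbon ring, two hydrogens, one of them H6, and the boron B7. As drawn, N6 bears a plus charge and B7 a minus charge. B7 holds three hydrogens, and H7 is the one to watch. Read the right-hand partner from the carbonyl group: C1 belongs to a four-membered carbon ring and is double-bonded to O5.

Now treat the arrow as a ledger of hydrogens: one side gives up two, the other side takes up two. H6 moves from N6 to O5, and H7 moves from B7 to C1. H6-N6 breaks, and B7-H7 breaks. H6-O5 forms, and H7-C1 forms. C1-O5 drops to a single bond. On the product side the four-membered ring carries a hydroxyl group, and N6 and B7 carry no formal charge.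

H6-N6, B7-H7, H6-O5 and H7-C1 are the bonds to track, and the step needs a price. For tracking them, note that the bond orders are of Wiberg's kind, in the IAO basis. For the price, energies are given in electronic energy at B3LYP-D3(BJ)/def2-SVP in the gas phase and a barrier is counted from the complex of the two partners, unless something else is named.

The atoms to watch are H6 and H7. 3% into the stretch of the path in which the bonds change, the electronic energy at B3LYP-D3(BJ)/def2-SVP in the gas phase stands at 6.4 kcal/mol above the complex of the two partners; H6-O5 is 1.69 Å long (bond order 0.09), H7-C1 is 2.02 Å long (0.06), H6-N6 is 1.04 Å long (0.80), B7-H7 is 1.22 Å long (0.90).

With H6 and H7 in mind, where does the transition state lie? The transition state lies at 37% of the stretch of the path in which the bonds change.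

How much does it cost to carry H6 and H7 over that point? The climb comes out as a 13.7 kcal/mol barrier at B3LYP-D3(BJ)/def2-SVP in the gas phase, in electronic energy, above the complex of the two partners. Beside it stands a 17.6 kcal/mol barrier at ωB97M-V/def2-TZVP//B3LYP-D3(BJ)/def2-SVP in the gas phase, in electronic energy, above the complex of the two partners.

How far have H6-O5, H7-C1, H6-N6 and B7-H7 come at that point? Early or late is judged here by the bond orders: on average the four forming and breaking bonds have come 38% of their way at the transition state (early under 40%, late over 60%), which makes it early; the place on the way, in per cent of the stretch, is a second measure.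

Of the two bonds that break, which has come further at the transition state, B7-H7 or H6-N6? At the transition state, B7-H7 is further along than H6-N6.

Do H6-O5 and H6-N6 change together or one after the other? Along the path H6-O5 and H6-N6 change together. In the calculation, H6-O5 reaches half of its change at 43% of the stretch of the path in which the bonds change, and H6-N6 reaches half of its change at 43% of that stretch. Along the path the bonds change in one stage.

The atoms to look at next are O5 and C1, the two that take up hydrogen. 97% into the stretch of the path in which the bonds change, the electronic energy at B3LYP-D3(BJ)/def2-SVP in the gas phase stands at 5.7 kcal/mol below the complex of the two partners; H6-O5 is 0.97 Å long (bond order 0.81), H7-C1 is 1.11 Å long (0.86), H6-N6 is 2.00 Å long (0.06), B7-H7 is 1.88 Å long (0.07).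

From the point at 97% of that stretch the energy has 4.7 kcal/mol yet to fall to the minimum at the product end of the path. The calculation gives a reaction energy of -10.4 kcal/mol at B3LYP-D3(BJ)/def2-SVP in the gas phase, in electronic energy, between the minima at the two ends of the path.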